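Note to self: read the drawing through before touching any energy. What sits on the reacting atoms, read off `[CH:1]#[N+:4][S-:8].FC(F)(F)/[N:9]=[CH:3]/c1ccccc1>>FC(F)(F)[N:9]1[CH:1]=[N:4][S:8][C@H:3]1c1ccccc1`: in the three-atom molecule, C1 carries one hydrogen and is triply bonded to N4, N4 stands between C1 and S8 with the formal plus charge, and S8 is the terminal atom with the formal minus charge. In the other molecule, N9 carries a trifluoromethyl group, C3 carries one hydrogen and a phenyl ring, and a double bond joins N9 to C3. As drawn, from left to right, this step is a 1,3-dipolar cycloaddition of a nitrile sulfide to an imine. The right-hand side is one molecule, with a five-membered ring made of C1, N4, S8, C3 and N9, in that order round the ring. Two bonds are new there: C1-N9 forms, joining the carbon end of the nitrile sulfide to the imine nitrogen, and S8-C3 forms, joining the sulfur end to the imine carbon. The drawing has no bond gone outright. C1-N4, drawn triple on the left, is drawn double on the right, and N9-C3 drops to a single bond. The product is drawn neutral, with the formal charges on N4 and S8 gone. N9 now has three single bonds, to the trifluoromethyl carbon, to C1 and to C3. C3 now bears four different partners, namely S8, N9, a hydrogen and the phenyl ring, and it is drawn as a stereocentre with one defined configuration. Each reaction energy is taken between the separate, relaxed molecules of the two sides; one set of geometries, optimised at B3LYP-D3(BJ)/def2-SVP, serves both levels; electronic energies in the gas phase are used throughout. For this step the calculation gives a reaction energy of -38.8 kcal/mol at B3LYP-D3(BJ)/def2-SVP and of -44.3 kcal/mol at ωB97M-V/def2-TZVP: a shift of -5.5 kcal/mol. For this class (69 counted steps), the median shift is -5.4 kcal/mol, with eight of ten between -6.8 kcal/mol and -4.4 kcal/mol; this step, one of those counted, lies inside that span. With a further step of this class in hand, its reaction energy at B3LYP-D3(BJ)/def2-SVP less 5.4 kcal/mol stands for the one at ωB97M-V/def2-TZVP, usually to within 1.4 kcal/mol, as far as that span reaches from the median; the margin is on the shift between the two levels alone, not on how accurate either level is. Worked on this step, -38.8 kcal/mol less 5.4 kcal/mol makes -44.2 kcal/mol; at ωB97M-V/def2-TZVP the calculation gives -44.3 kcal/mol; the two values lie 0.1 kcal/mol apart, inside the margin.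

How often such an estimate holds was counted on some computed cases of the class; for further cases it may hold less often.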